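`CC(C)C[c:4]1[n:3][n:9][n:8](-c2ccccc2)[n:7]1`

A: The bonds at stake are C4-N3 and N8-N9, which break, and C4-N7 and N9-N3, which remain and change their order, in this reaction: `CC(C)C[c:4]1[n:3][n:9][n:8](-c2ccccc2)[n:7]1>>CC(C)C[C:4]#[N+:7][N-:8]c1ccccc1.[N:3]#[N:9]`.

B: Where do these four bonds lie in the reactant?

A: All four lie in the five-membered ring of `CC(C)C[c:4]1[n:3][n:9][n:8](-c2ccccc2)[n:7]1`. Going round it, C4 is bonded to N3, N3 to N9, N9 to N8, N8 to N7 and N7 back to C4.

B: And the substituents?

A: C4 carries an isobutyl group and N8 carries a phenyl group; neither group changes a bond in this step.

B: What happens at C4?

A: C4-N3 breaks, so C4 keeps the isobutyl group and N7 as its only neighbours. C4-N7, a ring bond in the reactant, is drawn triple in `CC(C)CC#[N+][N-]c1ccccc1`.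

B: And at N8?

A: N8-N9 breaks, and N8 keeps the phenyl group and N7. That leaves an open chain of C4, N7 and N8, a nitrile imine with a positive formal charge on N7 and a negative one on N8.

B: What becomes of N3 and N9?

A: They part from C4 and N8 and leave as `[N:3]#[N:9]`. N9-N3 is drawn triple there.

B: Count the bonds for me.

A: Two bonds break, both in the ring, and no bond forms between atoms that were apart in the reactant. One ring gives two molecules, the nitrile imine and dinitrogen.

B: How high is the barrier to that?

A: Energies are electronic, at B3LYP-D3(BJ)/def2-SVP; the barrier is counted from the minimum at the reactant end of the path; each number in a solvent rests on single points at the gas-phase geometries and is set against the gas phase; 0.5 kcal/mol or less counts as about the same. The calculation gives the loss of dinitrogen a barrier of 38.5 kcal/mol in the gas phase.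

B: With the conductor-like model, acetonitrile raises the barrier by 1.1 kcal/mol; toluene raises it by 0.7 kcal/mol.

A: With SMD, acetonitrile raises the barrier by 1.4 kcal/mol; toluene raises it by 0.9 kcal/mol.

B: The conductor-like model and SMD lie within 0.5 kcal/mol of each other in the barrier, for each solvent.

A: The charges are IAO charges. The labelled atoms are C4, N3, N9, N8 and N7, the ring atoms of the reactant as drawn; at them C4-N3 and N8-N9 break, and C4-N7 and N9-N3 change their order.

B: The labelled atoms bear 0.49 e less charge, whatever its sign, at the transition state than at the reactant end of the path. In every 100 steps computed alike whose labelled atoms bear over 0.10 e less charge, signs aside, at the transition state, acetonitrile in the conductor-like model lowers the barrier in 31, raises it in 34 and leaves it about the same in 35: this step belongs to the 34 with the higher barrier; in SMD acetonitrile raises this step's barrier.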